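What does it cost to put a fourth carbon group on the nitrogen of this amine, and what do the reacting bonds look like at the transition state? Look at the reaction as drawn: `CC([N:5]([C@@H]1C[C@H](Oc2ccccc2C)c2c1cccc2)C)C.[CH3:3][Br:9]>>c12ccccc2[C@@H](Oc2c(C)cccc2)C[C@H]1[N+:5](C)([CH3:3])C(C)C.[Br-:9]`.

In kind, the step is a displacement of halide from an alkyl halide by a tertiary amine.

What can you read off the structures? One bond forms, N5-C3, and one breaks, C3-Br9. What sits on the reacting atoms? In the substrate, N5 carries a methyl group, an isopropyl group and a ring carbon. That ring has five members and is fused to a benzene ring. A methylene group separates the ring carbon on nitrogen from the ring carbon that bears an oxygen, and that oxygen joins a benzene ring with a methyl group next to it. And C3? It carries three hydrogens and the bromine, and nothing else. On the product side, N5 carries four carbon groups and a formal positive charge, and the bromine is a bromide anion.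

So you have two bonds to watch. How long is the breaking bond in the reactant? The calculation finds C3-Br9 of length 1.94 Å at the reactant end. And how long are the two bonds at the saddle point? The optimised structure has lengths of 2.01 Å for N5-C3 and 2.42 Å for C3-Br9 at the saddle point.

Distances alone leave a question open: how much bonding do those two contacts carry? Here, GFN2-xTB gave the Wiberg bond orders and the charges. The saddle point carries an N5-C3 bond order of 0.34 at the saddle point and a C3-Br9 bond order of 0.60.

Which partner gives electrons? The substrate has given up charge at the transition state, and the bromomethane has taken up charge at the transition state.

What about the new bond on the product side? There you find N5-C3 measuring 1.50 Å at the end of the path.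

Now for the cost. For the energies, the scale is gas-phase electronic energy, from the complex of both partners, unless said otherwise. The source of both energies and geometries is OrbMol v2, which is a neural network potential. How high is the step, then? The calculation gives it a 27.8 kcal/mol barrier. One starting conformer lies behind the barrier. The potential imitates ωB97M-V in def2-TZVPD.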